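`COC(=O)C[N+:9](=[CH2:1])[O-:7].C[C:5](C)=[CH2:8]`

Five atoms make up the ring in which the bonds change, and each can be counted off the drawing: C1, N9 and O7 in one partner, C5 and C8 in the other. The drawing itself is `COC(=O)C[N+:9](=[CH2:1])[O-:7].C[C:5](C)=[CH2:8]>>COC(=O)C[N:9]1[CH2:1][C:5](C)(C)[CH2:8][O:7]1`. The step drawn here, read from left to right, is a 1,3-dipolar cycloaddition of a nitrone to an alkene.

Take nothing on trust, and take the partners one at a time. In `[CH2:1]=[N+:9]([O-:7])CC(=O)OC`, N9 carries a formal positive charge and O7 a formal negative one. N9 is joined by a double bond to the methylene carbon C1, by a single bond to O7, and by a single bond to a methylene group that bears the methyl ester. In `[CH2:8]=[C:5](C)C`, C5 carries two methyl groups and a double bond to the methylene carbon C8.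

Now check the product, `COC(=O)C[N:9]1[CH2:1][C:5](C)(C)[CH2:8][O:7]1`, atom by atom. C1-C5 is a new bond, O7-C8 is a new bond, and both formal charges are gone. Read around the ring, the atoms run N9, C1, C5, C8, O7 and back to N9. C1-N9 drops to a single bond, and so does C5-C8. N9-O7 is drawn single on both sides. C5 now has four carbon neighbours, and the ester group and the two methyl groups stand outside the ring.

A drawing carries no energy and no distance, so the terms must be fixed before any number is admitted. Unless the sentence names something else, read every energy as electronic energy at B3LYP-D3(BJ)/def2-SVP in the gas phase and every barrier as measured from the complex of the two partners. By bond order is meant the Wiberg bond order in the IAO basis, by charge the IAO charge.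

How long are C1-C5 and O7-C8 on the climb, and what bond order does each carry? Once 26% of the stretch of the path in which the bonds change lies behind, the electronic energy at B3LYP-D3(BJ)/def2-SVP in the gas phase has come to 15.6 kcal/mol above the complex of the two partners; C1-C5 measures 2.43 Å (bond order 0.15), O7-C8 measures 2.35 Å (0.15).

Where, along that stretch, does the transition state lie? The transition state lies at 48% of the stretch of the path in which the bonds change.

And how high does it stand? The calculation arrives at a barrier that comes to 19.7 kcal/mol above the complex of the two partners, in electronic energy at B3LYP-D3(BJ)/def2-SVP in the gas phase. Beside it stands a barrier that comes to 22.4 kcal/mol above the complex of the two partners, in electronic energy at ωB97M-V/def2-TZVP//B3LYP-D3(BJ)/def2-SVP in the gas phase.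

Does that place count as early or late? Early or late is judged here by the bond orders: on average the two forming bonds have come 39% of their way at the transition state (early under 40%, late over 60%), which makes it early; the place on the way, in per cent of the stretch, is a second measure. Along the path the bonds change in one stage.

What has become of C1-C5 and O7-C8 on the descent? Once 97% of the stretch of the path in which the bonds change lies behind, the electronic energy at B3LYP-D3(BJ)/def2-SVP in the gas phase has come to 11.3 kcal/mol below the complex of the two partners; C1-C5 measures 1.61 Å (bond order 0.92), O7-C8 measures 1.61 Å (0.87). The point at 97% of that stretch is not the path's end: its energy stands 9.1 kcal/mol above the minimum at the product end of the path. The step as a whole carries a reaction energy that comes to -20.4 kcal/mol between the minima at the two ends of the path, in electronic energy at B3LYP-D3(BJ)/def2-SVP in the gas phase.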